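Groups on the reacting atoms come first, straight off the drawing of this step: `C[N:5](CN)[O:2][C:6](C)(C)C>>C[N+:5](CN)([O-:2])[C:6](C)(C)C`. The class of this step gathers steps that start from one molecule, drawn from two public data sets and recomputed alike, in each of which, as here, a carbon-nitrogen bond forms and a carbon-oxygen bond breaks. Of a structure only the changing bonds, and which of them have an atom in common, decide on membership; 10 non-hydrogen atoms is the largest member's size.

The reactant is open-chain and neutral, with every atom uncharged as drawn. N5 is a tertiary nitrogen with three substituents: a methyl group, an aminomethyl group ending in a primary amine, and O2. O2 is a two-coordinate oxygen, bonded to N5 on one side and to C6 on the other. C6 is the central carbon of a tert-butyl group, a quaternary carbon whose four neighbours are three methyl groups and O2. The reacting atoms stand in a row of three: N5, O2, C6. The nitrogen of the primary amine stands two bonds from N5. C6-O2 breaks and C6-N5 forms, so C6 passes with its three methyl groups to the neighbouring atom. The new bond makes N5 a four-coordinate nitrogen with a formal positive charge, and N5 now bears the tert-butyl group directly. O2 has N5 as its sole neighbour and bears a formal negative charge, so the product is an amine oxide, neutral overall, with opposite formal charges on adjacent atoms.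

Electronic energies in the gas phase, barriers from the minimum at the reactant end of the path; both levels on geometries from B3LYP-D3(BJ)/def2-SVP. This step's barrier is 76.0 kcal/mol at B3LYP/def2-SVP and 74.0 kcal/mol at B3LYP-D3(BJ)/def2-SVP: it moves by -2.0 kcal/mol. The 120 steps of its class computed alike show -0.8 kcal/mol in the median for that change, eight of ten between -1.8 kcal/mol and -0.2 kcal/mol: this step lies under the lower end of that span. The class's median move, -0.8 kcal/mol, is smaller than the allowance, so it is the allowance that counts; for a next step of this class computed alike, add the class's median to its barrier at B3LYP/def2-SVP and allow 1.0 kcal/mol either way for the barrier at B3LYP-D3(BJ)/def2-SVP: of the steps counted, eight of ten or more bear that out. With nothing added this step's barriers at B3LYP/def2-SVP and at B3LYP-D3(BJ)/def2-SVP lie 2.0 kcal/mol apart; the sum with the median, 75.2 kcal/mol, is 1.2 kcal/mol off, outside the allowance. The 120 steps counted include this step.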